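Take one molecule, `C[SiH:4](C)[C@H:2]1[CH:6]=[CH:3][CH:7]=[C:5]1c1ccccc1F`, and ask where its silyl group can go. The ring has five carbons. C2 holds the dimethylsilyl group and one hydrogen, and its two ring neighbours are C5, which carries the fluorophenyl group, and C6, which carries a hydrogen. The drawn double bonds are C6-C3 and C7-C5. Silicon can move from C2 to either neighbour, and those two moves are the two paths.

Path 2 is `C[SiH:4](C)[C@H:2]1[CH:6]=[CH:3][CH:7]=[C:5]1c1ccccc1F>>C[SiH:4](C)[C@@:5]1(c2ccccc2F)[CH:2]=[CH:6][CH:3]=[CH:7]1`. Here Si4-C5 forms and Si4-C2 breaks. C2-C6 and C7-C3 each rise to a double bond, while C5-C7 and C3-C6 each drop to a single bond. The product, `C[SiH](C)C1(c2ccccc2F)C=CC=C1`, holds silicon and the aryl ring on one carbon.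

Path 1 is `C[SiH:4](C)[C@H:2]1[CH:6]=[CH:3][CH:7]=[C:5]1c1ccccc1F>>C[SiH:4](C)[C@@H:6]1[CH:2]=[C:5](c2ccccc2F)[CH:7]=[CH:3]1`. Here Si4-C6 forms and Si4-C2 breaks. C2-C5 and C3-C7 each rise to a double bond, while C6-C3 and C7-C5 each drop to a single bond. In the product, `C[SiH:4](C)[C@H:6]1[CH:3]=[CH:7][C:5](c2ccccc2F)=[CH:2]1`, silicon is bonded to C6, which also bears a hydrogen, and the aryl ring stays on C5.

Both paths start from one structure and break one and the same bond. What differs is the carbon that receives silicon: the one bearing the aryl ring, or one bearing hydrogen. What has to be known? How far has each bond come at each transition state? How high is each barrier above the shared reactant? And what separates the two saddle points?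

A share of change needs a yardstick, and here bond orders are Wiberg bond orders in the IAO basis, at B3LYP-D3(BJ)/def2-SVP. Silicon has to leave C2 and reach C5 on path 2: how far has it got at the saddle point? Si4-C5 stands at 58% of its change in bond order at the transition state of path 2, and Si4-C2 stands at 60% of its change in bond order. The same question goes to path 1, with C6 as the receiving carbon. Si4-C6 stands at 48% of its change in bond order at the transition state of path 1, and Si4-C2 stands at 51% of its change in bond order.

Shares of bond change are one thing, and the height of each saddle point is another. How high are the two barriers? What follows is electronic energy at ωB97M-V/def2-TZVP on geometries from B3LYP-D3(BJ)/def2-SVP in the gas phase wherever nothing else is named, with each barrier counted from the reactant at its lowest located minimum. In the calculation, from path 1 to path 2 the barrier in electronic energy above the reactant at its lowest located minimum at ωB97M-V/def2-TZVP//B3LYP-D3(BJ)/def2-SVP in the gas phase goes up by 1.3 kcal/mol, from 14.1 kcal/mol to 15.4 kcal/mol. Path 1 is favoured over path 2, of the paths computed.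

The two saddle points can now be set side by side. How far has each come overall? The mean share of their change in bond order that the two forming and breaking bonds have made at the transition state of path 1, 49%, is smaller than that at the transition state of path 2, 59%. And the one bond that both paths break? The share of its change in bond order that Si4-C2 has made at the transition state of path 2, 60%, is larger than that at the transition state of path 1, 51%. Does one bond run out in front of its partner on either path? Si4-C2 and Si4-C5 are about equally far along at the transition state of path 2, and Si4-C2 and Si4-C6 are about equally far along at the transition state of path 1. One index condenses that balance into a single figure: the synchronicity at the transition state of path 1, 0.97, and that at the transition state of path 2, 0.98, are about the same. Where along the path do the saddle points stand? The transition state is central in both paths.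

What of the two products, measured against the shared reactant? The reaction energy in electronic energy between the separate, relaxed molecules of the two sides at ωB97M-V/def2-TZVP//B3LYP-D3(BJ)/def2-SVP in the gas phase on path 1, 1.3 kcal/mol, is lower than that on path 2, 5.8 kcal/mol. One question remains for a sceptic: what do the two barriers come to with the method that produced the geometries? The barrier in electronic energy above the reactant at its lowest located minimum at B3LYP-D3(BJ)/def2-SVP in the gas phase on path 2, 17.5 kcal/mol, is higher than that on path 1, 15.7 kcal/mol.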